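`CO[B-:8](OC)([c:1]1cccc(C#N)c1)[N:2](C)[Cl:4]`

Question: what is the barrier of the step below, and which numbers can stand for it?

Boron B8 carries two methoxy groups, the nitrogen N2 and, through C1, an aryl ring with a cyano group meta to C1, and boron bears the formal negative charge as drawn. N2 carries a methyl group and the chlorine Cl4. The reaction as drawn is `CO[B-:8](OC)([c:1]1cccc(C#N)c1)[N:2](C)[Cl:4]>>CO[B:8](OC)[N:2](C)[c:1]1cccc(C#N)c1.[Cl-:4]`. On the right, boron keeps its two methoxy groups and N2, and it has lost its formal charge. N2 now holds the methyl group and the aryl ring, and the negative charge sits on free chloride. Three bonds change: C1-N2 forms, C1-B8 breaks and N2-Cl4 breaks.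

The step drawn here, read from left to right, is a shift of carbon from boron to nitrogen with loss of chloride.

Three questions are open. How high is the saddle point between these two sides? Does that number stay the same when the same structures are taken to another level? How much energy separates the two ends of the path?

A barrier needs a setting before it has a value: here the level is ωB97M-V/def2-TZVP//B3LYP-D3(BJ)/ma-def2-SVP (with p functions on hydrogen) in a conductor-like polarizable continuum model of tetrahydrofuran, energies are told in electronic energy and a barrier is measured from the reactant at its lowest located minimum, save where something else is named; the geometries were optimised in that medium too. In that setting the calculation places the saddle point of this step at a barrier that comes to 24.4 kcal/mol above the reactant at its lowest located minimum, in electronic energy at ωB97M-V/def2-TZVP//B3LYP-D3(BJ)/ma-def2-SVP (with p functions on hydrogen) in a conductor-like polarizable continuum model of tetrahydrofuran.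

The second question concerns the level alone, with the structures held as they are. One set of structures, the saddle point and the minima on both sides as optimised at B3LYP-D3(BJ)/ma-def2-SVP (with p functions on hydrogen), gives a barrier in electronic energy above the reactant at its lowest located minimum in a conductor-like polarizable continuum model of tetrahydrofuran of 13.7 kcal/mol at B3LYP-D3(BJ)/ma-def2-SVP (with p functions on hydrogen), 16.4 kcal/mol at B3LYP-D3(BJ)/def2-TZVP, 20.6 kcal/mol at PBE0-D3(BJ)/def2-TZVP, 22.8 kcal/mol at ωB97X-D/def2-TZVP and 24.4 kcal/mol at ωB97M-V/def2-TZVP.

The last question concerns the end of the path. The step has a reaction energy of -74.6 kcal/mol between the minima at the two ends of the path, in electronic energy at B3LYP-D3(BJ)/ma-def2-SVP (with p functions on hydrogen) in a conductor-like polarizable continuum model of tetrahydrofuran. The same path has a reaction energy of -66.5 kcal/mol between the minima at the two ends of the path, in electronic energy at ωB97M-V/def2-TZVP//B3LYP-D3(BJ)/ma-def2-SVP (with p functions on hydrogen) in a conductor-like polarizable continuum model of tetrahydrofuran.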